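The bonds to be made in `C[N-:1][N+:4]#[C:3]C(F)(F)F.CO[CH:9]=[CH2:6]>>CO[C@@H:9]1[C:3](C(F)(F)F)=[N:4][N:1](C)[CH2:6]1` are C3-C9 and N1-C6, and the drawn structures show none that has to be broken outright. The step drawn here, read from left to right, is a 1,3-dipolar cycloaddition of a nitrile imine to an alkene. The reacting part of the nitrile imine is the chain N1, N4, C3. N1 carries a methyl group and the formal negative charge, and a single bond joins it to N4. N4 carries the formal positive charge, and a triple bond joins it to C3. C3 carries the trifluoromethyl group and no hydrogen. The alkene is methyl vinyl ether, whose double bond joins C9 to C6. C9 carries the methoxy group and one hydrogen; C6 is a methylene end with two hydrogens and no other substituent. The two ends of the nitrile imine chain, C3 and N1, are the atoms that bond to the alkene: C3 bonds to C9, the carbon with the methoxy group, and N1 bonds to C6, the methylene end. In the same step C3-N4 drops from a triple to a double bond and C9-C6 drops to a single bond. At the saddle point the reacting atoms N1, N4, C3, C9 and C6 form a ring of five atoms. The product is a neutral five-membered ring with no formal charges: C3 now bears the trifluoromethyl group and a double bond to N4, and C9 is a stereocentre bearing the methoxy group and one hydrogen. Geometries from B3LYP-D3(BJ)/def2-SVP; on them electronic energies in the gas phase, barriers from the separated molecules. The barrier of this step: 12.1 kcal/mol at M06-2X/def2-TZVP; 10.5 kcal/mol at ωB97M-V/def2-TZVP; the move, -1.6 kcal/mol. The 173 steps of its class computed alike show -1.2 kcal/mol in the median for that change, eight of ten between -1.7 kcal/mol and -0.7 kcal/mol: this step lies inside that span. What to allow for on a next step of this class computed alike: 0.5 kcal/mol around the barrier at M06-2X/def2-TZVP with the class's median added, as in eight of ten or more of these steps. On this step itself 12.1 kcal/mol with the median added gives 10.9 kcal/mol, 0.4 kcal/mol from the 10.5 kcal/mol at ωB97M-V/def2-TZVP: within that allowance; with nothing added the two barriers lie 1.6 kcal/mol apart; this step is one of the 173 steps counted.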